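`N#C[C:4]1=[CH:8]C[CH:1]=[CH:5]1.N#C[C:3]#[CH:6]`

The ring of atoms in which the bonds change has six members, C8, C4, C5, C1, C3 and C6, and the step as drawn is `N#C[C:4]1=[CH:8]C[CH:1]=[CH:5]1.N#C[C:3]#[CH:6]>>N#C[C:4]1=[CH:5][C@@H:1]2C[C@H:8]1[CH:6]=[C:3]2C#N`. As drawn, from left to right, this step is a Diels-Alder reaction with an alkyne as the dienophile. Two molecules stand on the left side. One is a five-membered carbon ring in which C8-C4 and C5-C1 are double bonds and C4-C5 is a single bond, with a methylene carbon linking C8 and C1. A cyano group sits on C4, and C8, C5 and C1 each carry one hydrogen. The other molecule is an alkyne with a triple bond C6-C3, a hydrogen on C6 and a cyano group on C3. Two bonds form. C8-C6 forms between the ring end beside the cyano-bearing C4 and the hydrogen-bearing alkyne carbon. C1-C3 forms between the other ring end and the cyano-bearing alkyne carbon. C4-C5 rises to a double bond. C8-C4 drops to a single bond. C5-C1 drops to a single bond. C6-C3 stands as a double bond on the right side. No pair of atoms bonded on the left ends up unbonded on the right. The right side is one bicyclic molecule, with C1 and C8 as its bridgeheads, both drawn as stereocentres. Its two cyano groups stand on separate two-carbon bridges. The geometries, the harmonic frequencies and the energies all come from one level, B3LYP-D3(BJ)/def2-SVP in the gas phase; the two reaction energies told here are taken between the separate, relaxed molecules of the two sides, as the product side's energy less the reactant side's; throughout this class two molecules become one; free energies are for ideal gases at 298.15 K, each species at 1 atm. A correction of +17.3 kcal/mol leads from this step's reaction energy of -38.5 kcal/mol in electronic energy to -21.2 kcal/mol in free energy. By itself the entropy term is +13.8 kcal/mol: of two molecules' translation and rotation only one molecule's is left in the product; beside the entropy term stands +3.5 kcal/mol of zero-point energy and thermal enthalpy. Class aside, over 22,021 computed steps in which two molecules become one, none larger than 28 non-hydrogen atoms, the median of the corrections is +18.1 kcal/mol and four in five fall between +16.1 kcal/mol and +19.7 kcal/mol; a step of an unknown class can go by this: add 18.1 kcal/mol to its electronic reaction energy, give or take 2.0 kcal/mol. That count is mostly of cycloadditions, though, and a whole class of any kind can lie outside its margin, often at about 15 kcal/mol. Set apart as this class, 121 counted steps show a median correction of +16.6 kcal/mol, with +15.6 kcal/mol to +19.0 kcal/mol for four in five; this step's own correction lies inside that range. To estimate the reaction energy in free energy of a further step of this class, add 16.6 kcal/mol to its electronic reaction energy and allow 2.4 kcal/mol, as far as that range reaches from the median; the margins told here describe the correction's spread, not the reaction energy's accuracy. For this step the count of molecules alone leads to -20.4 kcal/mol, the calculation to -21.2 kcal/mol: a gap of 0.8 kcal/mol, inside the count's margin of 2.0 kcal/mol. Worked with the class's median, -38.5 kcal/mol plus 16.6 kcal/mol comes to -21.9 kcal/mol, 0.7 kcal/mol from the computed -21.2 kcal/mol, inside the class's margin of 2.4 kcal/mol; here the class's rule comes nearer.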